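Student: How high is the barrier for moving the hydroxyl group in `C=CC1(O)OO1` from one end of its allyl unit to the other, and what does the transition state look like?

Tutor: Let me start where a forecaster started who saw only the drawn structures and no number. The forecaster thought at once of a hydroxyl group wandering across a three-carbon frame. Before its reasoning, here is what the drawing itself says. In `O1O[C:5]1([OH:2])[CH:1]=[CH2:8]` the carbon C5 belongs to a three-membered ring with two oxygen atoms, and it also carries the hydroxyl oxygen O2 and the vinyl group made of C1 and C8. In the product, `O1O[C:5]1=[CH:1][CH2:8][OH:2]`, the small ring is still there. The bond C5-O2 breaks, and C8-O2 forms. The bond C8-C1 drops to a single bond, and C5-C1 rises to a double bond.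

Now the reasoning. The forecaster reasoned that the departure of O2 from C5 would be helped by the two ring oxygens and by the neighbouring vinyl group. It thought, however, that a complete separation of charge would be out of reach without a surrounding medium, so that O2 would have to bridge C5 and C8 in a cyclic arrangement of four centres. The forecaster judged that such an arrangement would give the migrating oxygen poor overlap with both ends at once, and it expected the climb to be costly on that ground. The forecaster also expected the product to lie above the reactant in energy, since a double bond would then end on a carbon of the small peroxide ring. From this it inferred that the transition state would be shifted toward the product side, so a late one was its guess. For the geometry, the forecaster expected the breaking bond to be considerably stretched there, and it expected the forming bond to be the shorter of the two yet still beyond an ordinary single bond.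

So much for what the eye can do; now the calculation, beginning with geometry. The reacting atoms C5, C1, C8 and O2 form a ring of four atoms at the saddle point, and the structure there has a single imaginary frequency of 761i cm-1. For the new bond, the optimised saddle point shows C8-O2 at 1.80 Å at the transition state. On this distance, the forecast of 1.95 Å for C8-O2 came out 0.15 Å too long, which counts as a hit. For reference, this bond ends as C8-O2 at 1.41 Å at the product end of the path. The bond that is given up starts as C5-O2 at 1.35 Å at the reactant end of the path. In the optimised saddle-point structure one finds C5-O2 at 1.78 Å at the transition state. The forecast of 2.15 Å for C5-O2 came out 0.37 Å too long.

Next comes the question of how far the bonds have changed, and for that a convention is needed: the charges are IAO charges and the bond orders are of Wiberg's kind, in the IAO basis, at B3LYP-D3(BJ)/def2-SVP. By that count, C8-O2 has made 57% of its change in bond order at the transition state, and C5-O2 has made 52% of its change in bond order. The carbon frame shows a C8-C1 bond order of 1.31 and a C5-C1 bond order of 1.28. Along the reaction coordinate, the path has a single stage. As to where the saddle point sits on it, the blind forecast that the transition state would be late does not hold: this is a central transition state.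

That leaves your first question, the height. A word on bookkeeping: unless something else is named, an energy here is an electronic energy at M06-2X/def2-TZVP on geometries from B3LYP-D3(BJ)/def2-SVP in the gas phase, and a barrier is counted from the minimum at the reactant end of the path. The two ends of the path are separated by a 25.2 kcal/mol reaction energy in electronic energy between the minima at the two ends of the path at M06-2X/def2-TZVP//B3LYP-D3(BJ)/def2-SVP in the gas phase. Two other functionals were tried on the same structures; one yields a barrier in electronic energy above the minimum at the reactant end of the path at B3LYP-D3(BJ)/def2-SVP in the gas phase that comes to 85.9 kcal/mol. The other yields a barrier in electronic energy above the minimum at the reactant end of the path at ωB97M-V/def2-TZVP//B3LYP-D3(BJ)/def2-SVP in the gas phase that comes to 86.1 kcal/mol. The value to set beside the estimate is a barrier in electronic energy above the minimum at the reactant end of the path at M06-2X/def2-TZVP//B3LYP-D3(BJ)/def2-SVP in the gas phase that comes to 90.5 kcal/mol. Set against that number, the blind forecast of 44.0 kcal/mol for the barrier in electronic energy above the minimum at the reactant end of the path at M06-2X/def2-TZVP//B3LYP-D3(BJ)/def2-SVP in the gas phase came out 46.5 kcal/mol too low.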